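`Clc1ccccc1[N:4]=[N+:8]=[N-:9].COC(=O)C[C:1]#[CH:7]`

Both reactions share the alkyne partner `[CH:7]#[C:1]CC(=O)OC`, and both join it to an azide through one pair of new bonds: N4-C1 forms and N9-C7 forms. The ester group stays where it is in both, on the methylene attached to C1, and C7 is the alkyne carbon that keeps its hydrogen. Drawn out for the 2-chlorophenyl member, the step is `Clc1ccccc1[N:4]=[N+:8]=[N-:9].COC(=O)C[C:1]#[CH:7]>>COC(=O)C[c:1]1[n:4](-c2ccccc2Cl)[n:8][n:9][cH:7]1`. The product, `COC(=O)Cc1cnnn1-c1ccccc1Cl`, carries a five-membered ring.

The one thing that changes is the group on N4: 2-chlorophenyl in `[N-:9]=[N+:8]=[N:4]c1ccccc1Cl`, cyanomethyl in `N#CC[N:4]=[N+:8]=[N-:9]`. That group sits directly on an atom that gains a bond. N9, the other end of the azide, lies two bonds away from N4, through N8.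

Questions to keep in mind. How high is the barrier with each group? What happens at N4-C1, the bond whose nitrogen carries the group? What about N9-C7, at the other end of the azide? Where does each reaction end up?

Barriers. For these notes, unless something else is named, an energy here is an electronic energy at ωB97M-V/def2-TZVP on geometries from B3LYP-D3(BJ)/def2-SVP in the gas phase and a barrier is counted from the separated molecules. In the calculation, going from the cyanomethyl member to the 2-chlorophenyl member lowers the barrier in electronic energy above the separated molecules at ωB97M-V/def2-TZVP//B3LYP-D3(BJ)/def2-SVP in the gas phase by 1.4 kcal/mol, from 15.7 kcal/mol to 14.3 kcal/mol.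

Now the saddle points, one bond at a time. For anything on how far a bond has changed, the bond orders are of Wiberg's kind, in the IAO basis, at B3LYP-D3(BJ)/def2-SVP. As for position on the path, the transition state is early in both members.

The group stands on N4. The next bond to look at is N4-C1. Here the computed structures give one finding for several measures at once: the two members are about the same in the N4-C1 distance, the mean share of their change in bond order that the two forming bonds have made and the synchronicity, all at the transition state.

Then N9-C7, set beside N4-C1 for each member. In the optimised structures, N4-C1 at the transition state of the cyanomethyl member, 2.25 Å, is longer than N9-C7, 2.12 Å, and N4-C1 at the transition state of the 2-chlorophenyl member, 2.25 Å, is longer than N9-C7, 2.09 Å.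

Now the other end of the path, where each product has its group on the ring nitrogen N4. Comparing the two ends, the reaction energy in electronic energy between the separate, relaxed molecules of the two sides at ωB97M-V/def2-TZVP//B3LYP-D3(BJ)/def2-SVP in the gas phase for the 2-chlorophenyl member, -76.1 kcal/mol, is higher than that for the cyanomethyl member, -78.2 kcal/mol.

One last item for these notes, on how the barrier depends on the method: the barrier in electronic energy above the separated molecules at B3LYP-D3(BJ)/def2-SVP in the gas phase for the cyanomethyl member, 8.7 kcal/mol, and that for the 2-chlorophenyl member, 8.1 kcal/mol, are about the same.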